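`C=[C:2](/[N:6]=[C:7](\C)O)[C:3](C)=O`

C7-C3 is the bond to be made and C3-C2 the bond to be broken in `C=[C:2](/[N:6]=[C:7](\C)O)[C:3](C)=O>>C=[C:2]=[N:6][C:7](C)(O)[C:3](C)=O`. The steps classed with this one are steps that start from one molecule, taken from two public data sets and computed anew; they share one pattern of bonds with it: a carbon-carbon bond forms, a carbon-carbon bond breaks, a carbon-nitrogen single bond becomes a double bond and a carbon-nitrogen double bond becomes a single bond. Membership goes by the changing bonds and by which of them share an atom, not by what else the molecule bears; the largest member has 10 non-hydrogen atoms.

What does the reactant hold at the reacting atoms? C2 carries a methylene end through a double bond, and single bonds join it to N6 and to C3. C3 is the carbonyl carbon of an acetyl group, with a methyl group and a carbonyl oxygen of its own. N6 is joined to C7 by a double bond, and C7 bears a methyl group and a hydroxyl group.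

Where do the changes meet? The two carbon-carbon bonds share C3, and the two carbon-nitrogen bonds share N6. C7-C3 forms between the acetyl carbon and the hydroxyl-bearing carbon. C3-C2 breaks. C2-N6 rises to a double bond, and C7-N6 drops to a single bond. At the saddle point, C2, C3, C7 and N6 form a ring of four atoms.

What is new in the product? C2 now bears two double bonds, one to the methylene carbon and one to N6. N6 links C2 to C7. C7 now bears four single bonds, to N6, to C3, to its methyl group and to its hydroxyl group, and the acetyl group hangs from C7.

The two barriers are taken from the minimum at the reactant end of the path; one level serves throughout, B3LYP-D3(BJ)/def2-SVP, for geometries and harmonic frequencies too; free energies are for an ideal gas at 1 atm, 298.15 K; in this class one molecule passes through the saddle point. To the electronic barrier are added the changes in zero-point energy and thermal enthalpy and the entropy term, which is minus the temperature times the change in entropy. This step's barrier is 90.4 kcal/mol in electronic energy and 88.1 kcal/mol in free energy: a correction of -2.3 kcal/mol. 139 steps of the class are counted: their median correction is -2.2 kcal/mol, and four of five run from -4.0 kcal/mol to -0.6 kcal/mol; this step's correction lies inside that range. With only the electronic barrier of a further step in hand: take off 2.2 kcal/mol, keep 1.8 kcal/mol as margin; at least four of five counted steps lay inside. Checked on this step itself: 88.2 kcal/mol from the rule, 88.1 kcal/mol from the calculation, a distance of 0.1 kcal/mol, inside the margin.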